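Notes for later, on this tetrazole step. Start at the reactant end of the path, where no bond has started to change yet. As drawn: `C[c:8]1[n:1][n:6][n:2](-c2ccc(-c3ccco3)cc2)[n:5]1>>C[C:8]#[N+:5][N-:2]c1ccc(-c2ccco2)cc1.[N:1]#[N:6]`. As drawn, from left to right, this step is a loss of dinitrogen from a 2,5-disubstituted tetrazole to a nitrile imine.

The reactant, `C[c:8]1[n:1][n:6][n:2](-c2ccc(-c3ccco3)cc2)[n:5]1`, has a five-membered ring of one carbon and four nitrogens. Going round it: C8, N1, N6, N2, N5, and back to C8. C8 is the one ring carbon and carries a methyl group. N2 carries the aryl group: a benzene ring with a furan ring at its para position, attached through the furan carbon next to the oxygen. N1, N6 and N5 carry no substituent. So, read as neighbours, C8 is bonded to N1, N5 and the methyl carbon, and N2 is bonded to N6, N5 and the aryl carbon. N5 sits between the two substituted ring atoms on one way round the ring, and the pair N1 and N6 sits between them on the other.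

Now the bonds. C8-N1 breaks. N2-N6 breaks. Both are ring bonds, so the ring opens and the pair N1 and N6 leaves as one unit. Nothing forms between atoms that were apart in the reactant. N5 stays attached to both C8 and N2.

That gives two molecules from one. The small one is `[N:1]#[N:6]`, dinitrogen, made of N1 and N6, and N6-N1 is drawn there as a triple bond. The other is `C[C:8]#[N+:5][N-:2]c1ccc(-c2ccco2)cc1`, the nitrile imine, an open chain of C8, N5 and N2. C8-N5 is drawn in it as a triple bond, with the formal plus charge on N5 and the formal minus charge on N2. In this product C8 has two neighbours, the methyl carbon and N5, and N2 has two neighbours, N5 and the aryl carbon.

The benzene and furan rings are drawn the same on both sides of the arrow. The groups at the reacting atoms are the methyl group on C8 and the aryl group on N2, and both stay on those atoms from start to end.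

At B3LYP-D3(BJ)/def2-SVP in the gas phase: electronic energies, counted from the minimum at the reactant end of the path; a bond's progress is the share made of its change in Wiberg bond order between the path's two ends. The barrier comes to 39.0 kcal/mol, the reaction energy to +18.4 kcal/mol. The saddle point in numbers: C8-N1 1.77 Å (bond order 0.54) and N2-N6 2.20 Å (bond order 0.30). On the mean the two breaking bonds have come 68% of their way at the saddle point; the 215 steps of its class computed alike show a median of 68%, eight of ten between 67% and 70%: this step lies at that median. These steps split at their median reaction energy, +18.9 kcal/mol: the less uphill half has its saddle points at a median of 68%, the other half at 68%: within a point of each other: in this class the two halves do not part; this step is of the less uphill half. Three classes, computed alike and ordered by their median reaction energies, each with that median and, behind it, the median of how far the bonds have come at its saddle points: a 1,3-dipolar cycloaddition of a nitrile imine to an alkyne, 151 steps: -107.7 kcal/mol, 15%; a retro-Diels-Alder loss of dinitrogen from a 3,6-dihydropyridazine to a diene, 327 steps: -31.5 kcal/mol, 39%; this step's class, 215 steps: +18.9 kcal/mol, 68%. On a next step of this step's class allow for 2 points to either side of the class's median: eight of ten or more of its steps lie within that.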